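In `C[CH:9]=[N+:2]=[N-:6].CCC[C:4]#[N:7]>>CCC[C:4]1=[N:7][N:6]=[N:2][C@@H:9]1C` two new bonds have to be made, C9-C4 and N6-N7. The step drawn here, read from left to right, is a 1,3-dipolar cycloaddition of a diazo compound to a nitrile. No bond has to be broken outright: the two new links are made from multiple bonds already present in the two molecules. The diazo compound is diazoethane, `C[CH:9]=[N+:2]=[N-:6]`. Its carbon C9 carries one hydrogen and a methyl group and is joined by a double bond to the central nitrogen N2, which bears a formal positive charge. N2 is joined in turn by a double bond to the terminal nitrogen N6, which bears a formal negative charge. Neither molecule contains a ring. The nitrile is butanenitrile, `CCC[C:4]#[N:7]`. Its carbon C4 carries a propyl chain and is joined by a triple bond to the terminal nitrogen N7, which carries no substituent. C9 is the end of the diazo chain that meets C4, and N6 is the end that meets N7. C9-N2 drops to a single bond, and C4-N7 drops to a double bond. N2-N6 is drawn as a double bond on both sides of the arrow. At the saddle point the reacting atoms C9, N2, N6, N7 and C4 form a ring of five atoms. The product, `CCC[C:4]1=[N:7][N:6]=[N:2][C@@H:9]1C`, is a neutral compound with a five-membered ring of two carbons and three nitrogens, and the formal charges of the diazo compound are absent from it. C4 bears the propyl chain and a double bond to N7. C9 is now a stereocentre, drawn with one configuration, and bears its hydrogen and its methyl group beside the ring bonds to N2 and C4. Electronic energies in the gas phase, barriers from the separated molecules; both levels on geometries from B3LYP-D3(BJ)/def2-SVP. From B3LYP/def2-SVP to B3LYP-D3(BJ)/def2-SVP this step's barrier goes from 22.8 kcal/mol to 17.4 kcal/mol: by -5.4 kcal/mol. Eight of ten of the 44 steps of its class computed alike show a move between -8.7 kcal/mol and -5.2 kcal/mol, with a median of -6.6 kcal/mol: this step lies inside that span. What to allow for on a next step of this class computed alike: 2.1 kcal/mol around the barrier at B3LYP/def2-SVP with the class's median added, as in eight of ten or more of these steps. This step's own sum, 16.2 kcal/mol, misses its barrier at B3LYP-D3(BJ)/def2-SVP by 1.2 kcal/mol: within the allowance; with nothing added the two barriers lie 5.4 kcal/mol apart; this step is one of the 44 steps counted.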